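`F[C:8](CCCC/[CH:3]=[CH:9]/[CH:6]=[CH2:5])=[CH2:4]`

Notes to self. C8 carries a fluorine, the methylene end C4 and one end of a four-carbon tether. C3 carries a hydrogen and the other end of that tether, and it starts the diene C3, C9, C6, C5. The step as drawn: `F[C:8](CCCC/[CH:3]=[CH:9]/[CH:6]=[CH2:5])=[CH2:4]>>F[C@:8]12CCCC[C@H:3]1[CH:9]=[CH:6][CH2:5][CH2:4]2`.

As drawn, from left to right, this step is an intramolecular Diels-Alder reaction.

C3-C8 forms and C5-C4 forms. C6-C9 rises to a double bond, while C5-C6, C9-C3 and C4-C8 each drop to a single bond. The drawn product has two fused six-membered rings. The transition state on this path is cis.

What should the structures alone suggest? The forecaster reasoned that the disubstituted C8 would raise the barrier against an unsubstituted partner. It thought fluorine would shift the electronics of the alkene only slightly. The forecaster expected the tether to help by holding the partners close. It guessed a barrier in the usual range for an ordinary unactivated alkene. The forecaster reasoned that two new single bonds replacing two pi bonds would make the step strongly downhill. It expected the fused bicycle and the lost conjugation of the diene to offset part of that. The forecaster concluded that the step should be a bit less exothermic than an intermolecular case.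

Convention for these notes: unless the sentence names something else, read every energy as electronic energy at ωB97M-V/def2-TZVP on geometries from B3LYP-D3(BJ)/def2-SVP in the gas phase and every barrier as measured from the reactant at its lowest located minimum.

The calculation gives a barrier of 29.1 kcal/mol at ωB97M-V/def2-TZVP//B3LYP-D3(BJ)/def2-SVP in the gas phase, in electronic energy, above the reactant at its lowest located minimum. The blind forecast of 27.0 kcal/mol for the barrier in electronic energy above the reactant at its lowest located minimum at ωB97M-V/def2-TZVP//B3LYP-D3(BJ)/def2-SVP in the gas phase turned out 2.1 kcal/mol too low.

That is one kind of energy, so on to the others. With zero-point energy included, the climb stands at a barrier of 30.0 kcal/mol at ωB97M-V/def2-TZVP//B3LYP-D3(BJ)/def2-SVP in the gas phase, in electronic energy with zero-point energy, above the reactant at its lowest located minimum.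

The enthalpy of activation is the enthalpy of the transition state minus that of the reactant, each with its zero-point and thermal terms.

For this step the enthalpy entry is a barrier of 28.5 kcal/mol at ωB97M-V/def2-TZVP//B3LYP-D3(BJ)/def2-SVP in the gas phase, in enthalpy, above the reactant at its lowest located minimum. Moving to free energy, the harmonic count comes to a barrier of 34.0 kcal/mol at ωB97M-V/def2-TZVP//B3LYP-D3(BJ)/def2-SVP in the gas phase, in free energy (harmonic, 1 atm), above the reactant at its lowest located minimum. With the low modes after Grimme, the figure is a barrier of 32.5 kcal/mol at ωB97M-V/def2-TZVP//B3LYP-D3(BJ)/def2-SVP in the gas phase, in free energy (low modes after Grimme, 1 atm), above the reactant at its lowest located minimum. The standard state is the last thing to vary. At the molar standard state, the harmonic count stands at a barrier of 34.0 kcal/mol at ωB97M-V/def2-TZVP//B3LYP-D3(BJ)/def2-SVP in the gas phase, in free energy (harmonic, 1 M), above the reactant at its lowest located minimum, and the Grimme count stands at a barrier of 32.5 kcal/mol at ωB97M-V/def2-TZVP//B3LYP-D3(BJ)/def2-SVP in the gas phase, in free energy (low modes after Grimme, 1 M), above the reactant at its lowest located minimum.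

Next, the starting point of the count. The minimum at the reactant end of the path is a starting point of its own, and from there the climb is a barrier of 23.0 kcal/mol at ωB97M-V/def2-TZVP//B3LYP-D3(BJ)/def2-SVP in the gas phase, in electronic energy, above the minimum at the reactant end of the path.

Now where the step leads. The path ends with a reaction energy of -46.4 kcal/mol at ωB97M-V/def2-TZVP//B3LYP-D3(BJ)/def2-SVP in the gas phase, in electronic energy, between the minima at the two ends of the path.

The same path shows a reaction energy of -42.9 kcal/mol at B3LYP-D3(BJ)/def2-SVP in the gas phase, in electronic energy, between the minima at the two ends of the path.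

The step delivers a reaction energy of -45.1 kcal/mol at ωB97M-V/def2-TZVP//B3LYP-D3(BJ)/def2-SVP in the gas phase, in electronic energy, between the reactant and the product, each at its lowest located minimum.

The blind forecast of -37.0 kcal/mol for the reaction energy in electronic energy between the reactant and the product, each at its lowest located minimum at ωB97M-V/def2-TZVP//B3LYP-D3(BJ)/def2-SVP in the gas phase turned out 8.1 kcal/mol too high.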